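Notes to self on one change: the cyclopropyl ring of `[N-]=[N+]=NC(=O)C1CC1` becomes the cyclobutyl ring of `[N-]=[N+]=NC(=O)C1CCC1`. The azide chain and the carbonyl group stay as they are. The labelled reactions are `O=[C:1]([N:8]=[N+:2]=[N-:9])[CH:5]1CC1>>[N:9]#[N:2].O=[C:1]=[N:8][CH:5]1CC1` and `O=[C:1]([N:8]=[N+:2]=[N-:9])[CH:5]1CCC1>>[N:9]#[N:2].O=[C:1]=[N:8][CH:5]1CCC1`, with the same atom labels in both. C5 is the ring carbon bonded to the carbonyl carbon C1, and N8 is the azide nitrogen on C1. C5-C1 breaks, C5-N8 forms, N8-N2 breaks, and N2 leaves with N9 as dinitrogen. The varied group is the ring that contains C5, an atom that gains one bond and loses another in this step.

What does the swap of ring do to the barrier? Where does C5 stand between C1 and N8 at the saddle point, and does that differ between the two rings? Where does the step end in each case?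

For the energies in these notes, energies are given in electronic energy at ωB97M-V/def2-TZVP//B3LYP-D3(BJ)/def2-SVP in the gas phase, unless something else is named, and a barrier is counted from the reactant at its lowest located minimum. On the barrier question, going from the cyclopropyl member to the cyclobutyl member lowers the barrier in electronic energy above the reactant at its lowest located minimum at ωB97M-V/def2-TZVP//B3LYP-D3(BJ)/def2-SVP in the gas phase by 6.2 kcal/mol, from 32.8 kcal/mol to 26.6 kcal/mol.

Next come the saddle points of both members, bond by bond. The bond orders are of Wiberg's kind, in the IAO basis, at B3LYP-D3(BJ)/def2-SVP. The ring carbon carries the change, and the new bond there comes up now: C5-N8. C5-N8 at the transition state of the cyclobutyl member, 2.19 Å, is longer than that bond at the transition state of the cyclopropyl member, 2.14 Å. Now all three reacting distances of each member: the cyclopropyl member shows lengths of 2.14 Å for C5-N8 and 1.57 Å for C5-C1 and 1.80 Å for N8-N2 at the transition state of the cyclopropyl member, and the cyclobutyl member shows lengths of 2.19 Å for C5-N8 and 1.59 Å for C5-C1 and 1.79 Å for N8-N2 at the transition state of the cyclobutyl member.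

That leaves C5-C1, the other bond at the ring carbon, and N8-N2, the bond to the departing nitrogen. The two members are about the same in the C5-C1 distance, the N8-N2 distance, the mean share of their change in bond order that the three forming and breaking bonds have made and the synchronicity, all at the transition state. How each member's own bonds stand against one another is the next thing to look at. Looking inside the cyclopropyl member, N8-N2 is further along than C5-N8 at the transition state of the cyclopropyl member, and at the transition state of the cyclopropyl member, N8-N2 is further along than C5-C1. Turning to the cyclobutyl member, at the transition state of the cyclobutyl member, C5-N8 is less advanced than N8-N2, and at the transition state of the cyclobutyl member, C5-C1 is less advanced than N8-N2. As for the place of the saddle point along the path, the transition state is early in both members.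

The step ends in dinitrogen plus `O=C=NC1CC1` on the one side and `O=C=NC1CCC1` on the other. For the end of the step, the reaction energy in electronic energy between the separate, relaxed molecules of the two sides at ωB97M-V/def2-TZVP//B3LYP-D3(BJ)/def2-SVP in the gas phase for the cyclopropyl member, -48.4 kcal/mol, is higher than that for the cyclobutyl member, -53.8 kcal/mol.

Finally, the barriers from the method used for the geometries: the barrier in electronic energy above the reactant at its lowest located minimum at B3LYP-D3(BJ)/def2-SVP in the gas phase for the cyclopropyl member, 41.6 kcal/mol, is higher than that for the cyclobutyl member, 34.4 kcal/mol.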